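A: Start with the drawn structure, `FC(F)(F)c1ccc([C:4]2=[CH:7][CH:2]=[CH:6]C[CH2:5]2)cc1`. A six-membered ring carries an aryl group on C4, and that aryl ring has a trifluoromethyl group at the position opposite C4.

B: What sits around the reacting atoms?

A: C4 is double-bonded to C7. C7 is joined to C2, and C2 is double-bonded to C6. C5 is the saturated neighbour of C4 on the other side and it carries H5. One further methylene group links C5 and C6 and closes the ring.

B: And the product?

A: It is `FC(F)(F)c1ccc([C:4]2=[CH:5]C[CH2:6][CH:2]=[CH:7]2)cc1`. The former H5 now stands on C6. So H5-C5 breaks and H5-C6 forms. In the drawing C5-C4 rises to a double bond and C7-C2 rises to a double bond. C4-C7 drops to a single bond, and C2-C6 drops to a single bond. The aryl group stays on C4 throughout.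

B: Then one hydrogen crosses from one end of the five-carbon chain C5, C4, C7, C2, C6 to the other. What do we ask?

A: Three things. Where on the path does the transition state lie? Do the two bonds to H5 change one after the other or jointly? How high is the barrier?

B: We need conventions for all of that.

A: For the bonding, the bond orders are of Wiberg's kind, in the IAO basis and the charges are IAO charges. For the energies, what follows is electronic energy at B3LYP-D3(BJ)/def2-SVP in the gas phase wherever nothing else is named, with each barrier counted from the minimum at the reactant end of the path.

B: Begin near the reactant end. Look at H5 and its two carbon partners.

A: In the calculation, at 7% of the stretch of the path in which the bonds change the electronic energy at B3LYP-D3(BJ)/def2-SVP in the gas phase is 21.3 kcal/mol above the minimum at the reactant end of the path, with H5-C6 at 1.99 Å (bond order 0.05), H5-C5 at 1.13 Å (0.86).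

B: Next I want the same two distances at the top of the profile. Where is that top?

A: On the computed path the transition state lies at 50% of the stretch of the path in which the bonds change.

B: And the hydrogen there?

A: The optimised saddle point answers that: at 50% of the stretch of the path in which the bonds change the electronic energy at B3LYP-D3(BJ)/def2-SVP in the gas phase is 44.5 kcal/mol above the minimum at the reactant end of the path, with H5-C6 at 1.51 Å (bond order 0.44), H5-C5 at 1.53 Å (0.43).

B: I will leave those two bond orders as they stand. What about the sequence of the two bonds to H5 over the whole path?

A: Along the path H5-C5 and H5-C6 change together.

B: Are there separate phases on the way?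

A: For the profile as a whole, the path runs in one stage.

B: Now the height.

A: The hydrogen shift has a 44.5 kcal/mol barrier in electronic energy above the minimum at the reactant end of the path at B3LYP-D3(BJ)/def2-SVP in the gas phase.

B: Is there a second energy on the same geometries?

A: Yes, the single-point refinement yields a 45.2 kcal/mol barrier in electronic energy above the minimum at the reactant end of the path at ωB97M-V/def2-TZVP//B3LYP-D3(BJ)/def2-SVP in the gas phase.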